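What did the forecaster have to go on? Only the drawn structures, the list of bonds that change, and the question asked; no energy, no length and no charge from the calculation. The open chain is `[H]/[N:3]=[NH+:2]\[C:1](O)=[CH:9]/[CH-:5]C`, and the ring it closes to is `C[CH:5]1[NH:3][NH:2][C:1](O)=[CH:9]1`. As drawn, C5 carries a formal negative charge and a methyl group, N2 carries a formal positive charge, and C1 bears a hydroxyl group. The bond C5-N3 forms, and with it a ring of five atoms closes: C5, N3, N2, C1 and C9. The product is drawn without formal charges.

From this the forecaster reasoned that the chain acts as an extended dipole that collapses onto itself. It reasoned that closing the ring would remove the charge separation, so the step should release much energy. A transition state reached soon along the path, with a low barrier, was therefore expected. The forecaster thought that the hydroxyl group would keep C5 nucleophilic and that the proton on N2 would make N3 ready to accept the new bond. The forecaster judged that the cost would lie in bringing the two chain ends near each other and in rehybridizing N3. The forming bond was expected to be still long at the saddle point, yet close enough for overlap.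

What has to be known next? The geometry at the saddle point comes before any energy. The calculation gives a C5-N3 distance of 2.35 Å at the transition state, against a C5-N3 distance of 1.50 Å at the product end of the path. How far has the bonding itself moved? A convention is needed: by bond order is meant the Wiberg bond order in the IAO basis, by charge the IAO charge, at B3LYP-D3(BJ)/def2-SVP. The calculation then gives a bond order of 0.45 for C5-N3 at the transition state, and C5-N3 has made 36% of its change in bond order. The chain between the two ends shows a bond order of 1.40 for C5-C9 and a bond order of 1.41 for C1-C9, and the nitrogen pair shows a bond order of 1.19 for N2-N3. Where does the charge sit? The calculation finds -0.14 e on C5 at the reactant end of the path and -0.49 e on N3; at the saddle point it finds -0.09 e on C5 at the transition state and -0.47 e on N3. As for the course of the closure, the path runs in one stage.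

Now the energies, and again a convention: energies are given in electronic energy at ωB97M-V/def2-TZVP//B3LYP-D3(BJ)/def2-SVP in the gas phase, unless something else is named, and a barrier is counted from the minimum at the reactant end of the path. How much does the choice of functional matter? The calculation answers that on this one geometry the barrier in electronic energy above the minimum at the reactant end of the path in the gas phase comes to 15.4 kcal/mol at B3LYP-D3(BJ)/def2-SVP, 15.9 kcal/mol at M06-2X/def2-TZVP and 13.8 kcal/mol at ωB97M-V/def2-TZVP. For the whole step it gives a reaction energy of -32.7 kcal/mol in electronic energy between the minima at the two ends of the path at ωB97M-V/def2-TZVP//B3LYP-D3(BJ)/def2-SVP in the gas phase.

Then the verdicts, item by item. On the height of the climb: the blind forecast of 10.0 kcal/mol for the barrier in electronic energy above the minimum at the reactant end of the path at ωB97M-V/def2-TZVP//B3LYP-D3(BJ)/def2-SVP in the gas phase came out 3.8 kcal/mol too low. On the length of the new bond: the blind forecast of 2.10 Å for C5-N3 at the transition state came out 0.25 Å too short. On the position of the saddle point along the path: the blind forecast that the transition state would be early holds: this is an early transition state.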